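Here is the problem as it is set. Take the reaction `C=[C:8]([O:9]C)/[C:2](C)=[CH:1]\C>>C=[C:8]=[C:2](C)[CH:1](C)[O:9]C`, in which a methoxy group changes its place on a carbon chain. How high is the barrier, and where does the transition state stand between reactant and product? The convention for the answer is this: barriers are counted from the reactant as the data set optimised it on its own; unless something else is named they are given in electronic energy, in the gas phase, at B3LYP-D3/TZVP. The RGD1 data set reports no path followed from this saddle point at a DFT level; it assigned the saddle point to this reaction with a trained classifier; the energies, at B3LYP-D3/TZVP, are the set's own, and the bond orders and charges are ours, at B3LYP-D3(BJ)/def2-SVP on the set's geometries.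

Now the solution, and you begin with the drawn structures. In the reactant `C=[C:8]([O:9]C)/[C:2](C)=[CH:1]\C`, O9 carries a methyl group and is bonded to C8. C8 is bonded to C2, and C2 holds a double bond to C1. In the product `C=[C:8]=[C:2](C)[CH:1](C)[O:9]C`, O9 is bonded to C1, and C8 sits in the middle of an allene. Which bonds must change? C1-O9 forms. C8-O9 breaks. C2-C1 drops to a single bond. C8-C2 rises to a double bond. Which atoms take part? Four of them: C1, C2, C8 and O9, so the reacting atoms make a ring of four at the saddle point.

What would you say about such a ring with no computer at hand? The forecaster pictured the oxygen bridging the two carbon ends, with its bonding shared between them. The forecaster reasoned that a shift of this kind could not run in an orbital-allowed fashion, so that the saddle point should carry open-shell or charge-separated character. It thought that the oxygen lone pair and the methyl groups would ease the cost somewhat, but that squeezing the oxygen into the small ring would keep the barrier high. The forecaster expected both partial bonds to oxygen to be stretched to a like degree. It reasoned that the forming one should be slightly the longer, because the bond to the vinyl carbon was thought to be stronger and released later.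

How high is the climb? The calculation gives a barrier of 74.2 kcal/mol in electronic energy at B3LYP-D3/TZVP in the gas phase (above the reactant as the data set optimised it on its own). On the barrier: the blind forecast of 49.0 kcal/mol for the barrier in electronic energy at B3LYP-D3/TZVP in the gas phase (above the reactant as the data set optimised it on its own) was 25.2 kcal/mol too low. What does the change of partners cost overall? For the two sides the calculation gives a 13.6 kcal/mol reaction energy in electronic energy at B3LYP-D3/TZVP in the gas phase (between the molecules of the two sides, each as the data set optimised it on its own). For the way back that goes with a 60.5 kcal/mol reverse barrier in electronic energy at B3LYP-D3/TZVP in the gas phase (above the product as the data set optimised it on its own).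

Where does the oxygen sit at the saddle point? The geometry has C1-O9 at 2.11 Å and C8-O9 at 2.07 Å at the transition state. On the forming bond: the forecast of 2.10 Å for C1-O9 was 0.01 Å too short, which counts as a hit. On the breaking bond: the forecast of 2.00 Å for C8-O9 was 0.07 Å too short, which counts as a hit.

How far has each bond changed? You need a definition here: by bond order is meant the Wiberg bond order in the IAO basis, by charge the IAO charge, at B3LYP-D3(BJ)/def2-SVP on the data set's geometries. On the two bonds to oxygen: C1-O9 has made 41% of its change in bond order at the transition state, and C8-O9 has made 65% of its change in bond order. For the carbon frame the calculation gives C2-C1 with a bond order of 1.34 and C8-C2 with a bond order of 1.47. Is the oxygen charged there? The calculation puts -0.51 e on O9, beside 0.17 e on C8 and 0.07 e on C1. And the position of the saddle point as a whole? The average answers that: on average the two forming and breaking bonds stand at 53% of their change in bond order.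

In short: a barrier of 74.2 kcal/mol in electronic energy at B3LYP-D3/TZVP in the gas phase (above the reactant as the data set optimised it on its own); a central transition state.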